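`O=C1[O:9][CH2:7][C@@:6]12C[O:8]2`

The bonds that change here lie in a ring of four atoms at the saddle point: O9, C6, O8 and C7. The starting material `O=C1[O:9][CH2:7][C@@:6]12C[O:8]2` is a spiro compound. C6 is the shared atom of a four-membered lactone ring and a three-membered ring holding O8. In the lactone, the ring oxygen O9 is tied to the methylene carbon C7, and C7 is tied to C6. The product `O=C1[O:9][C:6]12C[O:8][CH2:7]2` is again a spiro compound with C6 as the shared atom.

What has to happen is a swap of the two oxygens between the two carbons. O9-C7 breaks and O9-C6 forms, so the lactone ring goes from four atoms to three. C6-O8 breaks and C7-O8 forms, so the ring with O8 takes in C7 and goes from three atoms to four. The bond between C6 and C7 stays throughout.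

That is four bond changes in one step. How high is the barrier for it, and how much does the number move when the same structures are taken to another level? Does the energy of the product against the starting material move as well?

For the convention, the level is B3LYP-D3(BJ)/def2-SVP in the gas phase and the energies are given in electronic energy, unless something else is named; a barrier is counted from the minimum at the reactant end of the path.

The shifts come before the barriers. For one of the two other levels, set against B3LYP-D3(BJ)/def2-SVP, M06-2X/def2-TZVP//B3LYP-D3(BJ)/def2-SVP raises the barrier, counted from the minimum at the reactant end of the path, by 4.5 kcal/mol, both in electronic energy in the gas phase. For the other one, set against B3LYP-D3(BJ)/def2-SVP, ωB97M-V/def2-TZVP//B3LYP-D3(BJ)/def2-SVP raises the barrier, counted from the minimum at the reactant end of the path, by 1.7 kcal/mol, both in electronic energy in the gas phase.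

Now the barriers themselves: keeping the structures of the saddle point and of the minima on both sides as B3LYP-D3(BJ)/def2-SVP gave them, the barrier in electronic energy above the minimum at the reactant end of the path in the gas phase is 65.9 kcal/mol at B3LYP-D3(BJ)/def2-SVP, 70.4 kcal/mol at M06-2X/def2-TZVP and 67.6 kcal/mol at ωB97M-V/def2-TZVP.

The product side is a separate matter. At the level of the geometry the calculation gives a reaction energy in electronic energy between the minima at the two ends of the path at B3LYP-D3(BJ)/def2-SVP in the gas phase that comes to 14.8 kcal/mol. Next the calculation gives a reaction energy in electronic energy between the minima at the two ends of the path at M06-2X/def2-TZVP//B3LYP-D3(BJ)/def2-SVP in the gas phase that comes to 16.4 kcal/mol. The third value from the calculation is a reaction energy in electronic energy between the minima at the two ends of the path at ωB97M-V/def2-TZVP//B3LYP-D3(BJ)/def2-SVP in the gas phase that comes to 15.5 kcal/mol.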